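Notes to self on one step. The forecaster had the structures, the list of bonds that change, the level and the medium, and it had no number from the calculation. The reaction as drawn: `C/[CH:10]=[C:8](/N)[CH:5]([OH:2])[CH:6]=[CH2:4]>>C[CH:10]1[CH:6]([CH3:4])[C:8]1(N)[CH:5]=[O:2]`.

Reading it off the drawing: the reactant is an open chain with two double bonds. C8 carries the amino group and is double-bonded to C10, and C10 carries a methyl group. C5 carries the hydroxyl group, O2 with H2, and it joins C8 to the vinyl group made of C6 and C4. The product is a cyclopropane. Its ring atoms are C6, C8 and C10. C8 now carries the amino group and the aldehyde carbon C5, C6 carries C4 as a new methyl group, and C10 keeps its methyl group. Three bonds form: C4-H2, C8-C6 and C6-C10. Two break: O2-H2 and C5-C6. C5-O2 rises to a double bond, and C6-C4 and C8-C10 each drop to a single bond.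

The forecaster pictured a retro-ene fragmentation fused with a cyclopropanation. It reasoned that H2 would move from O2 to C4 and that C5 would give up C6 to become the aldehyde carbon. It reasoned that the released C6 would be carbene-like and that C8 and C10 would capture it. The forecaster thought the amino group on C8 would make that double bond electron-rich enough for the capture. The forecaster argued that the proton would have to pass through a tight arrangement of O2, C5, C6, C4 and H2. It reasoned that C5-C6 would be an ordinary single bond with no special weakening. The forecaster concluded that all of this in one concerted motion should come at a price, and it guessed a figure for the barrier.

At the transition state it expected the proton transfer and the C5-C6 cleavage to be well advanced, since these would liberate the fragment to be trapped. The new ring bonds were expected to lag. C4-H2 should be stretched but clearly forming. C8-C6 should stay open for longer, since the forecaster thought the ring closure at the more substituted carbon would be the last thing to tighten. The forecaster guessed a length for each of these two bonds. The forecaster concluded that advanced hydrogen transfer balanced against an incomplete ring would make the transition state central.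

Now the calculation. For the energies from here on, the level is B3LYP-D3(BJ)/def2-SVP in the gas phase and the energies are given in electronic energy, unless something else is named; a barrier is counted from the minimum at the reactant end of the path. One figure for the climb to the saddle point is a barrier of 74.7 kcal/mol in electronic energy above the minimum at the reactant end of the path at M06-2X/def2-TZVP//B3LYP-D3(BJ)/def2-SVP in the gas phase. Another figure for it is a barrier of 73.8 kcal/mol in electronic energy above the minimum at the reactant end of the path at ωB97M-V/def2-TZVP//B3LYP-D3(BJ)/def2-SVP in the gas phase. The third figure is a barrier of 72.5 kcal/mol in electronic energy above the minimum at the reactant end of the path at B3LYP-D3(BJ)/def2-SVP in the gas phase. The blind forecast of 52.0 kcal/mol for the barrier in electronic energy above the minimum at the reactant end of the path at B3LYP-D3(BJ)/def2-SVP in the gas phase was 20.5 kcal/mol too low. The step as a whole comes with a -10.7 kcal/mol reaction energy in electronic energy between the minima at the two ends of the path at B3LYP-D3(BJ)/def2-SVP in the gas phase.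

Next the geometry, bond by bond. The bond taking up H2 appears as C4-H2 measuring 1.62 Å at the transition state and then as C4-H2 measuring 1.10 Å at the product end of the path. The blind forecast of 1.45 Å for C4-H2 at the transition state was 0.17 Å too short. The ring bond from C6 to the amino-bearing carbon appears as C8-C6 measuring 2.01 Å and then as C8-C6 measuring 1.54 Å at the product end of the path. The blind forecast of 2.20 Å for C8-C6 at the transition state was 0.19 Å too long. Next to that ring bond, C8-C6 at the transition state, 2.01 Å, is longer than C6-C10, 1.88 Å. The optimised structures have O2-H2 measuring 0.97 Å at the reactant end of the path and O2-H2 measuring 1.10 Å at the transition state. For the carbon-carbon cleavage there are C5-C6 measuring 1.51 Å at the reactant end of the path and C5-C6 measuring 1.61 Å at the transition state.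

By bond order is meant the Wiberg bond order in the IAO basis, by charge the IAO charge. On the ring bonds, the bond order of C8-C6 at the transition state, 0.18, is smaller than that of C6-C10, 0.60. The bond order of C5-C6 at the transition state, 0.83, is larger than that of O2-H2, 0.57. The atom receiving H2 carries a charge of -0.30 e on C4 at the reactant end of the path and then a charge of -0.61 e on C4 at the transition state. H2 itself carries a charge of 0.34 e on H2 at the reactant end of the path and then a charge of 0.28 e on H2 at the transition state.

How far has each bond come? For the ring bonds, C6-C10 has made 60% of its change in bond order, and C8-C6 has made 19% of its change in bond order. For the moving hydrogen, C4-H2 has made 32% of its change in bond order, and O2-H2 has made 34% of its change in bond order. For the cleavage, C5-C6 has made 17% of its change in bond order. The path runs in one stage, and along the path C5-C6 lags behind C6-C10. The several forming and breaking bonds have made 33% of their change in bond order on average at the transition state. The blind forecast that the transition state would be central does not hold: this is an early transition state.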